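`C[S@@:8](=O)[O:7][CH2:4][C:1](c1ccccc1)=[CH2:2]`

The bond C2-S8 has to form and the bond C4-O7 has to break in `C[S@@:8](=O)[O:7][CH2:4][C:1](c1ccccc1)=[CH2:2]>>C[S@:8](=O)([CH2:2][C:1](c1ccccc1)=[CH2:4])=[O:7]`. As drawn, from left to right, this step is a [2,3] rearrangement of an allyl sulfinate to an allyl sulfone.

Read the reactant from the sulfur. S8 carries a methyl group, a doubly bonded oxygen and O7, and O7 links S8 to the methylene carbon C4. C4 is joined to C1, and C1 carries the phenyl ring and the double bond to the terminal carbon C2. In the product, S8 still carries the methyl group, holds two doubly bonded oxygens and is joined directly to C2. The drawing asks for three further changes: C2-C1 drops to a single bond, C1-C4 rises to a double bond, and O7-S8 rises to a double bond. The carbon chain therefore keeps its three atoms, and the sulfur moves from one end of it to the other. Counting S8, O7, C4, C1 and C2, the reacting atoms form a ring of five atoms at the transition state.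

To follow these atoms along the path, two conventions are needed. Throughout, barriers are counted from the minimum at the reactant end of the path; unless something else is named they are given in electronic energy, in the gas phase, at B3LYP-D3(BJ)/def2-SVP. In the same way, bond orders are Wiberg bond orders in the IAO basis.

Start with the distance between C2 and S8 and with the bond between C4 and O7. 3% into the stretch of the path in which the bonds change, the electronic energy at B3LYP-D3(BJ)/def2-SVP in the gas phase stands at 18.1 kcal/mol above the minimum at the reactant end of the path; C2-S8 is 2.72 Å long (bond order 0.04), C4-O7 is 1.54 Å long (0.87).

Where on the path does the transition state lie? The transition state lies at 36% of the stretch of the path in which the bonds change.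

How high is the climb to it? The calculation finds a 34.6 kcal/mol barrier in electronic energy above the minimum at the reactant end of the path at B3LYP-D3(BJ)/def2-SVP in the gas phase. Right beside it stands a 36.1 kcal/mol barrier in electronic energy above the minimum at the reactant end of the path at ωB97M-V/def2-TZVP//B3LYP-D3(BJ)/def2-SVP in the gas phase.

How far have the two bonds changed at that saddle point? The two forming and breaking bonds have made 45% of their change in bond order at the transition state, on average: by that measure (under 40% early, over 60% late) it is central; where it lies on the way, in per cent of the stretch, is another measure.

Do C2-S8 and C4-O7 change together, or one after the other? Along the path C2-S8 lags behind C4-O7. On the scale of the path, C4-O7 reaches half of its change at 30% of the stretch of the path in which the bonds change, and C2-S8 reaches half of its change at 56% of that stretch. Along the path the bonds change in one stage.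

Now return to the same atoms, C2 and S8, C4 and O7, at the far side of the saddle point. 98% into the stretch of the path in which the bonds change, the electronic energy at B3LYP-D3(BJ)/def2-SVP in the gas phase stands at 12.1 kcal/mol above the minimum at the reactant end of the path; C2-S8 is 1.95 Å long (bond order 0.68), C4-O7 is 2.66 Å long (0.02).

At that point, at 98% of that stretch the path is not yet at its end: the energy there lies 9.9 kcal/mol above the minimum at the product end of the path. Over the whole step, the calculation arrives at a reaction energy of 2.2 kcal/mol in electronic energy between the minima at the two ends of the path at B3LYP-D3(BJ)/def2-SVP in the gas phase. Oxidised sulfur needs a larger basis than def2-SVP. With the geometries unchanged, a better level, ωB97M-V/def2-TZVP, gives this step a reaction energy of -11.4 kcal/mol. In electronic energy the step is therefore downhill, not uphill.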